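The forecaster could see the drawn structures and the two bonds that change, and it could see no energy, no computed length and no geometry of the saddle point. We put on the board what it had: `c1c(F)ccc(-c2cn[c:8](c(c2)Cn2nnc(c2)/C=N/NC(=O)c2ccc(F)cc2)[Cl:2])c1.C[S-:3]>>c1(ccc(cc1)C(=O)N/N=C/c1cn(nn1)Cc1cc(cn[c:8]1[S:3]C)-c1ccc(cc1)F)F.[Cl-:2]`. The drawing shows an attack of an anion on an aromatic carbon that carries a halogen. Reading the drawing, C8 belongs to a six-membered ring with one nitrogen, it stands next to that nitrogen, and it bears Cl2. The negative charge of the small partner sits on S3. Two bonds are at stake for us: C8-S3 forms and C8-Cl2 breaks.

Now we retrace the forecaster's thinking on the height of this step. The forecaster judged that a thiolate in the gas phase should be a modest nucleophile toward carbon. It expected the ring to be only moderately activated. The forecaster reasoned that the bare anion would bind strongly to the polar substrate, probably at the hydrazide nitrogen-hydrogen or at the triazole carbon-hydrogen. That binding should be partly given up when the sulfur moves to C8, and this loss should add somewhat to the barrier. The forecaster inferred a figure for the barrier from these points.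

We follow it next to the saddle point itself. The forecaster expected the new bond from C8 to S3 to be mostly formed there. It expected C8-Cl2 to be stretched, with the departure of chloride begun but incomplete. It put a figure on each of these two distances.

Now we bring in the calculation. A neural network potential named OrbMol v2 yielded energies and coordinates. From here on, barriers start from the two partners' complex, in gas-phase electronic energy.

We begin with the height of the step, where the computation returns a barrier of 10.3 kcal/mol. The blind guess of 18.0 kcal/mol for the barrier turned out 7.7 kcal/mol too high. Across the whole step we write down a reaction energy of -36.4 kcal/mol, between the two end minima, where the products lie together as one complex. One arrangement and conformer of the partners was followed, and a lower one is not ruled out.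

Next we need the bonds, and a word on our yardstick: GFN2-xTB yielded charges and Wiberg bond orders.

Let us take the bond to sulfur. In the product we read a C8-S3 distance of 1.77 Å at the product end of the path. The saddle point carries a bond order of 0.39 for C8-S3 in the transition structure and shows C8-S3 of length 2.38 Å in the transition structure. The forecast of 2.15 Å for C8-S3 proved 0.23 Å too short.

On the chlorine side of the board, the reactant has C8-Cl2 of length 1.74 Å at the reactant end. The saddle point carries a bond order of 0.89 for C8-Cl2 in the transition state and shows C8-Cl2 at 1.81 Å in the transition state. The guess of 2.00 Å for C8-Cl2 proved 0.19 Å too long. The potential imitates ωB97M-V in def2-TZVPD. To match DFT on like steps, the energy of the saddle point was lowered by three tenths of a kcal/mol.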